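How high is the barrier for `C/[N:2]=[N+:5](\C)[N-:7]c1ccccc1.Br[C:9]#[CH:4]>>C[N:2]1[N:5](C)[N:7](c2ccccc2)[C:9](Br)=[CH:4]1`, and which bonds change on the way?

Good question, and the structures can take us most of the way, so start with the bonds. N2-C4 forms and N7-C9 forms: those are the new ones. Then there are the bonds that stay but change their drawn order: N2-N5 drops to a single bond, and C4-C9 drops to a double bond. Nothing breaks outright, and N5-N7 is drawn single on both sides.

Now read along the chain in `C/[N:2]=[N+:5](\C)[N-:7]c1ccccc1`. N2 carries a methyl group and is joined by a double bond to N5, which carries the second methyl group and the formal positive charge. N5 is joined by a single bond to N7, which carries the phenyl group and the formal negative charge. So the chain has two ends, N2 and N7, with N5 in the middle.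

The other partner, `Br[C:9]#[CH:4]`, is a terminal alkyne: C9 carries the bromine, C4 carries the hydrogen, and a triple bond joins them. That gives two ends on each side. Each alkyne carbon takes one new bond to nitrogen, and each end of the chain takes one new bond to carbon. The pairing is specific: the methyl-bearing N2 bonds to the hydrogen-bearing C4, and the phenyl-bearing N7 bonds to the bromine-bearing C9.

Look at what that builds in `C[N:2]1[N:5](C)[N:7](c2ccccc2)[C:9](Br)=[CH:4]1`. N2, N5, N7, C9 and C4 now make up a five-membered ring. Every substituent stays on its atom. The drawn product bears no formal charges, each nitrogen has three single bonds, and C4-C9 is the one double bond in that ring. All of this is one step with one saddle point.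

Energies are electronic, at B3LYP-D3(BJ)/def2-SVP; the barrier is counted from the complex of the two partners; each number in a solvent rests on single points at the gas-phase geometries and is set against the gas phase; 0.5 kcal/mol or less counts as about the same. At that saddle point the reacting atoms form a ring of five atoms. The calculation finds a barrier of 17.1 kcal/mol in the gas phase for this step. In acetonitrile the conductor-like model raises the barrier by 0.9 kcal/mol and SMD raises it by 0.4 kcal/mol: the second counts as about the same as in the gas phase. In toluene the conductor-like model raises the barrier by 0.5 kcal/mol and SMD lowers it by 0.1 kcal/mol: both count as about the same as in the gas phase. Acetonitrile and toluene leave the barrier about where the other does, 0.4 kcal/mol apart, both in the conductor-like model. By charge is meant the IAO charge. The labelled atoms are the nitrogens N2, N5 and N7 of the chain and the alkyne carbons C4 and C9; at them N2-C4 and N7-C9 form, N2-N5 drops to a single bond and C4-C9 drops to a double bond. Signs aside, the labelled atoms bear 0.23 e less charge at the transition state than at the reactant end of the path. Of every 100 steps computed alike whose labelled atoms bear over 0.10 e less charge, signs aside, at the transition state, acetonitrile in the conductor-like model lowers the barrier in 31, leaves it about the same in 35 and raises it in 34: this step is one of the 34 with the higher barrier; in SMD acetonitrile leaves this step's barrier about the same.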